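`CC1C=[N:4][C:2](=O)[CH:7]=[C:9]1O`

Four atoms, N4, C2, C7 and C9, form the ring in which the bonds change at the saddle point. In the reactant `CC1C=[N:4][C:2](=O)[CH:7]=[C:9]1O` N4 is bonded to the carbonyl carbon C2, C2 is bonded to C7, and C7 is joined by a double bond to C9, the carbon that bears the hydroxyl group. These atoms are part of a six-membered ring. In the product `CC1C=[N:4][C:9]1(O)[CH:7]=[C:2]=O` N4 is attached to C9, and the chain of C7 and C2 hangs outside a ring of four atoms as a ketene group. Reading one structure against the other gives the changes. C9-N4 forms. C2-N4 breaks. C9-C7 drops to a single bond. C2-C7 rises to a double bond. The nitrogen thus moves from one end of a chain of three carbon atoms to the other end.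

The saddle point and the minima on both sides of it were optimised at B3LYP-D3(BJ)/def2-SVP; the two other levels are single points on those geometries. How high is the barrier of this step, and how much does the number move when the level changes? For the energies, barriers are counted from the minimum at the reactant end of the path; unless something else is named they are given in electronic energy, in the gas phase, at B3LYP-D3(BJ)/def2-SVP.

The shifts come before the barriers themselves. For the M06-2X level the calculation gives this result: set against B3LYP-D3(BJ)/def2-SVP, M06-2X/def2-TZVP//B3LYP-D3(BJ)/def2-SVP raises the barrier, counted from the minimum at the reactant end of the path, by 4.0 kcal/mol, both in electronic energy in the gas phase. For the ωB97M-V level, set against B3LYP-D3(BJ)/def2-SVP, ωB97M-V/def2-TZVP//B3LYP-D3(BJ)/def2-SVP raises the barrier, counted from the minimum at the reactant end of the path, by 1.1 kcal/mol, both in electronic energy in the gas phase.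

The barriers stand in the same order of levels. The calculation gives a barrier of 78.5 kcal/mol in electronic energy above the minimum at the reactant end of the path at B3LYP-D3(BJ)/def2-SVP in the gas phase. Next comes a barrier of 82.5 kcal/mol in electronic energy above the minimum at the reactant end of the path at M06-2X/def2-TZVP//B3LYP-D3(BJ)/def2-SVP in the gas phase. The third level gives a barrier of 79.6 kcal/mol in electronic energy above the minimum at the reactant end of the path at ωB97M-V/def2-TZVP//B3LYP-D3(BJ)/def2-SVP in the gas phase.

What does the step cost between its two minima? The calculation gives a reaction energy of 42.2 kcal/mol in electronic energy between the minima at the two ends of the path at B3LYP-D3(BJ)/def2-SVP in the gas phase. Next comes a reaction energy of 38.3 kcal/mol in electronic energy between the minima at the two ends of the path at M06-2X/def2-TZVP//B3LYP-D3(BJ)/def2-SVP in the gas phase. The third level gives a reaction energy of 37.2 kcal/mol in electronic energy between the minima at the two ends of the path at ωB97M-V/def2-TZVP//B3LYP-D3(BJ)/def2-SVP in the gas phase.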